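Both reactions join a furan to the same alkene, `N#C/[CH:9]=[CH:7]/C#N`, whose carbons C9 and C7 each carry a cyano group. The furans are `Br[c:4]1[cH:1][cH:5][cH:6]o1` in the bromo member and `CC[c:4]1[cH:1][cH:5][cH:6]o1` in the ethyl member. They differ in one group, and that group stands on C4, the ring carbon bonded to the furan oxygen and to C1. The carbon on the other side of the oxygen, C6, bears a hydrogen. Two bonds form, C4-C9 and C6-C7, and the reacting atoms make a ring of six atoms at the transition state. C1-C5 rises to a double bond in the product, and C9-C7 drops to a single bond. The varied group thus sits directly on an atom that gains a bond.

From the structures alone, the forecaster reasoned that the barrier would depend mainly on how much electron density the furan ring could offer to the cyano-bearing alkene. The forecaster thought that the ethyl group would push density into the ring. It expected bromine to pull density out on balance, with its inductive pull outweighing the weak donation from its lone pairs. The forecaster concluded that the ethyl member would have the lower barrier, and it guessed the gap between the two as well.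

Barriers are counted from the separated molecules; unless something else is named they are given in electronic energy, in the gas phase, at ωB97M-V/def2-TZVP//B3LYP-D3(BJ)/def2-SVP. The blind forecast that the ethyl member would have the lower barrier holds: the barrier in electronic energy above the separated molecules at ωB97M-V/def2-TZVP//B3LYP-D3(BJ)/def2-SVP in the gas phase for the bromo member, 15.5 kcal/mol, is higher than that for the ethyl member, 12.7 kcal/mol. On the size of the effect, the blind forecast of 2.0 kcal/mol for the gap by which the ethyl member would lie below the other, both barriers taken in electronic energy above the separated molecules at ωB97M-V/def2-TZVP//B3LYP-D3(BJ)/def2-SVP in the gas phase, came out 0.8 kcal/mol too small, which counts as a hit. Set out from one member to the other, the barrier in electronic energy above the separated molecules at ωB97M-V/def2-TZVP//B3LYP-D3(BJ)/def2-SVP in the gas phase of the bromo member lies 2.8 kcal/mol above that of the ethyl member.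

What do the two transition states look like? By bond order is meant the Wiberg bond order in the IAO basis, by charge the IAO charge, at B3LYP-D3(BJ)/def2-SVP. The varied group stands on C4. The bond to ask about next is C4-C9, and beside it C6-C7, the other new bond. At the transition state of the bromo member, C6-C7 and C4-C9 are about equally far along, and C6-C7 and C4-C9 are about equally far along at the transition state of the ethyl member. The transition state is central in both members. The two members are about the same in the mean share of their change in bond order that the two forming bonds have made, the charge on C6, the charge on C9, the charge on C7 and the synchronicity, all at the transition state. That leaves C4 itself, the atom bearing the varied group. There, the charge on C4 at the transition state of the bromo member, 0.12 e, is more negative than that at the transition state of the ethyl member, 0.23 e.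

In the product C4 has four single bonds, to the varied group, the oxygen, C1 and C9. At the end of the step, the reaction energy in electronic energy between the separate, relaxed molecules of the two sides at ωB97M-V/def2-TZVP//B3LYP-D3(BJ)/def2-SVP in the gas phase for the ethyl member, -16.9 kcal/mol, and that for the bromo member, -16.1 kcal/mol, are about the same. One further pair of barriers remains. The barrier in electronic energy above the separated molecules at B3LYP-D3(BJ)/def2-SVP in the gas phase for the bromo member, 13.6 kcal/mol, is higher than that for the ethyl member, 11.3 kcal/mol.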